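`C=C/[C:9](F)=[CH:3]\[CH:1]=[CH:4]/[CH3:7]`

What does this step do to its atoms, and how far does its barrier depend on the kind of calculation?

Begin with the two carbons at the ends of the reacting stretch. C9 carries a fluorine and a vinyl group, and it is doubly bonded to C3. C7 is a methyl carbon, and one of its three hydrogens is named H7; its neighbour C4 carries a single hydrogen and is doubly bonded to C1. Here is the step as drawn: `C=C/[C:9](F)=[CH:3]\[CH:1]=[CH:4]/[CH3:7]>>C=C[C@H:9](F)/[CH:3]=[CH:1]\[CH:4]=[CH2:7]`.

As drawn, from left to right, this step is a [1,5]-sigmatropic hydrogen shift.

Let us take it slowly. The reactant is an open chain of seven carbons. Its three double bonds alternate with single bonds, and the chain ends in the methyl group at C7 on one side and in the methylene of the vinyl group on the other. The reacting atoms run C9, C3, C1, C4, C7, and H7 passes from one end of that stretch to the other. H7-C7 breaks, and H7-C9 forms. The four carbon-carbon bonds between these ends change their order in the same step: C7-C4 rises to a double bond, C4-C1 drops to a single bond, C1-C3 rises to a double bond, and C3-C9 drops to a single bond. The fluorine and the vinyl group stay on C9.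

The product is again an open chain of seven carbons with three double bonds. New in it is C9 with four single bonds, to the former H7, the fluorine, the vinyl group and C3, drawn as a stereocentre of one hand. C7 is now a methylene end, and the double bonds lie on either side of C9: the vinyl group on one, C1-C3 and C7-C4 on the other.

Counted from the reactant at its lowest located minimum: electronic energies, gas phase, geometries from B3LYP-D3(BJ)/def2-SVP throughout.

Between B3LYP-D3(BJ)/def2-SVP and B3LYP-D3(BJ)/def2-TZVP this step's barrier moves by +0.3 kcal/mol: from 42.4 kcal/mol to 42.7 kcal/mol.

Of its class 502 steps are computed alike: for them that move has a median of +1.4 kcal/mol, and eight of ten lie between +0.7 kcal/mol and +1.9 kcal/mol: this step lies under the lower end of that span.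

Add the class's median to a barrier at B3LYP-D3(BJ)/def2-SVP: in eight of ten or more of these steps the sum lay within 0.7 kcal/mol of the barrier at B3LYP-D3(BJ)/def2-TZVP; on a next step of the class allow for as much.

For this step the sum is 43.8 kcal/mol and the barrier at B3LYP-D3(BJ)/def2-TZVP 42.7 kcal/mol: 1.1 kcal/mol apart, outside the allowance.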